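In `[H]/[N:3]=[N:5]/[N:8]=[C:1](O)O` the carbon C1 carries two hydroxyl groups and is doubly bonded to N8. N8 is singly bonded to N5, and N5 is doubly bonded to N3, the terminal nitrogen, which bears the only hydrogen on the nitrogen chain. The atoms C1, N8, N5 and N3 thus make an open chain with a double bond at each end and a single bond in the middle. In the product `O[C:1]1(O)[N:8]=[N:5][NH:3]1` both hydroxyl groups still stand on C1 and the hydrogen still stands on N3, so no hydrogen moves and no group leaves.

The two ends of the chain are joined: C1-N3 forms. In the drawn structures C1-N8 drops to a single bond, N8-N5 rises to a double bond, and N5-N3 drops to a single bond. One bond forms and none breaks. The product is a ring of one carbon and three nitrogens, with C1 now bound to two oxygens and two nitrogens.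

At the saddle point the reacting atoms form a ring of four atoms. The saddle point and the minima on both sides of it were optimised at B3LYP-D3(BJ)/def2-SVP in the gas phase; the other levels enter as single points on these structures.

Two things are open. How high is the barrier to closing this chain? And how does that number depend on the level at which the energy of the same structures is evaluated?

On the convention for the energies: what follows is electronic energy at B3LYP-D3(BJ)/def2-SVP in the gas phase wherever nothing else is named, with each barrier counted from the minimum at the reactant end of the path.

The shifts come before the barriers, and the level with the same name minus its dispersion term is taken before the level with the other name and basis set. For the closure of C1-N3, going from B3LYP-D3(BJ)/def2-SVP to B3LYP/def2-SVP//B3LYP-D3(BJ)/def2-SVP, in electronic energy in the gas phase, moves the barrier, counted from the minimum at the reactant end of the path, by 0.5 kcal/mol, which counts as about the same. For the remaining level, going from B3LYP-D3(BJ)/def2-SVP to ωB97M-V/def2-TZVP//B3LYP-D3(BJ)/def2-SVP, in electronic energy in the gas phase, moves the barrier, counted from the minimum at the reactant end of the path, by 0.4 kcal/mol, which counts as about the same.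

Now the barriers themselves, in the same order of levels. The geometry's own level yields a 30.6 kcal/mol barrier in electronic energy above the minimum at the reactant end of the path at B3LYP-D3(BJ)/def2-SVP in the gas phase. The single points then give a 31.0 kcal/mol barrier in electronic energy above the minimum at the reactant end of the path at B3LYP/def2-SVP//B3LYP-D3(BJ)/def2-SVP in the gas phase. Next stands a 30.9 kcal/mol barrier in electronic energy above the minimum at the reactant end of the path at ωB97M-V/def2-TZVP//B3LYP-D3(BJ)/def2-SVP in the gas phase.

The energy of the ring relative to the open chain is a separate question. At the geometry's own level the closure has a reaction energy of 18.3 kcal/mol in electronic energy between the minima at the two ends of the path at B3LYP-D3(BJ)/def2-SVP in the gas phase. The computed value on the same structures is then a reaction energy of 18.9 kcal/mol in electronic energy between the minima at the two ends of the path at B3LYP/def2-SVP//B3LYP-D3(BJ)/def2-SVP in the gas phase. The remaining single points return a reaction energy of 14.6 kcal/mol in electronic energy between the minima at the two ends of the path at ωB97M-V/def2-TZVP//B3LYP-D3(BJ)/def2-SVP in the gas phase.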